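`C=C[C:1]#[N+:9][O-:6].CC(C)(Br)[CH:3]=[O:2]`

Let us put one position on the board: the group on C1. Five groups go there: vinyl, bromo, methyl, trifluoromethyl and hydrogen. We draw the vinyl member in full, `C=C[C:1]#[N+:9][O-:6].CC(C)(Br)[CH:3]=[O:2]>>C=C[C:1]1=[N:9][O:6][C@H:3](C(C)(C)Br)[O:2]1`, and the other members differ from it at that one place; the aldehyde `CC(C)(Br)C=O` stays the same throughout.

What do all five share? Two bonds form: C1-O2 and O6-C3. Carbon C1 of the triple bond takes the carbonyl oxygen O2, and the oxygen O6, which carries the formal negative charge, takes the carbonyl carbon C3. As drawn, C1-N9 goes from a triple bond to a double bond, and O2-C3 drops to a single bond. The reacting atoms C1, O2, C3, O6 and N9 form a ring of five atoms at the transition state in every member. The product `C=CC1=NO[C@H](C(C)(C)Br)O1` carries that ring.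

Now for what differs. The varied group sits directly on C1, the atom that takes up O2. Three members attach it through carbon: vinyl, methyl `C[C:1]#[N+:9][O-:6]` and trifluoromethyl `[O-:6][N+:9]#[C:1]C(F)(F)F`. The vinyl group puts a carbon-carbon double bond beside the triple bond, and the trifluoromethyl group has three fluorines on its carbon. In the bromo member, `[O-:6][N+:9]#[C:1]Br`, a bromine stands on C1, and in the hydrogen member, `[CH:1]#[N+:9][O-:6]`, C1 carries a hydrogen. So we have the same ring and the same two new bonds, with five different neighbours of C1. How high is the climb in each, and what other quantity changes along with it?

Here the level is ωB97M-V/def2-TZVP//B3LYP-D3(BJ)/def2-SVP in the gas phase, energies are told in electronic energy and a barrier is measured from the separated molecules, save where something else is named. With that on the board, we take the barriers. In rising order of the barrier in electronic energy above the separated molecules at ωB97M-V/def2-TZVP//B3LYP-D3(BJ)/def2-SVP in the gas phase: the vinyl member, 8.7 kcal/mol, and the methyl member, 8.8 kcal/mol, and the bromo member, 9.7 kcal/mol, about the same; the trifluoromethyl member, 13.1 kcal/mol, and the hydrogen member, 13.8 kcal/mol, about the same.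

Where on the path do these saddle points stand, and how far have the new bonds come? The bond orders are of Wiberg's kind, in the IAO basis, at B3LYP-D3(BJ)/def2-SVP. The transition state is early in all five members. On average the two forming bonds stand at 31% of their change in bond order at the transition state of the hydrogen member, and on average the two forming bonds stand at 29% of their change in bond order at the transition state of the bromo member. How do the two new bonds compare within one member? At the transition state of the hydrogen member, C1-O2 and O6-C3 are about equally far along, and O6-C3 and C1-O2 are about equally far along at the transition state of the vinyl member. At the transition state of the bromo member, O6-C3 and C1-O2 are about equally far along.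

We turn from the saddle point to the reaction as a whole. Does the reaction energy go along with the barrier here? In rising order of the reaction energy in electronic energy between the separate, relaxed molecules of the two sides at ωB97M-V/def2-TZVP//B3LYP-D3(BJ)/def2-SVP in the gas phase: the bromo member, -46.0 kcal/mol; the trifluoromethyl member, -43.9 kcal/mol, and the vinyl member, -43.4 kcal/mol, and the methyl member, -42.9 kcal/mol, about the same; the hydrogen member, -40.3 kcal/mol.

Among the five members, in every pair that differs in both, the lower barrier in electronic energy above the separated molecules at ωB97M-V/def2-TZVP//B3LYP-D3(BJ)/def2-SVP in the gas phase goes with the lower reaction energy between the separate, relaxed molecules of the two sides; in two further pairs the barrier differs though the reaction energy does not.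

Back to the transition state, and to the bond O6-C3. How long is it in each member? In rising order of the length of O6-C3 at the transition state: the methyl member, 2.13 Å, and the vinyl member, 2.14 Å, and the bromo member, 2.16 Å, about the same; the hydrogen member, 2.20 Å; the trifluoromethyl member, 2.28 Å.

Among the five members, in every pair that differs in both, the lower barrier in electronic energy above the separated molecules at ωB97M-V/def2-TZVP//B3LYP-D3(BJ)/def2-SVP in the gas phase goes with the shorter O6-C3 distance at the transition state.

Now the other new bond, C1-O2. In the calculation we find C1-O2 at 1.95 Å at the transition state of the vinyl member and C1-O2 at 1.95 Å at the transition state of the methyl member. The optimised structures also have C1-O2 at 1.96 Å at the transition state of the bromo member and C1-O2 at 1.90 Å at the transition state of the trifluoromethyl member. The fifth structure has C1-O2 at 1.92 Å at the transition state of the hydrogen member. And does this distance go along with the barrier?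

Among the five members, in every pair that differs in both, the lower barrier in electronic energy above the separated molecules at ωB97M-V/def2-TZVP//B3LYP-D3(BJ)/def2-SVP in the gas phase goes with the longer C1-O2 distance at the transition state; in two further pairs the barrier differs though that distance does not.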